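`C[CH2:8][OH:6].C[C@H](C(F)F)[CH:1]=[O:3]>>C[CH:8]=[O:6].C[C@H](C(F)F)[CH2:1][OH:3]`

`C[CH2:8][OH:6].COC(=O)C[C@H](C)[CH:1]=[O:3]>>C[CH:8]=[O:6].COC(=O)C[C@H](C)[CH2:1][OH:3]`

As drawn, from left to right, either reaction is an uncatalysed transfer of two hydrogens from an alcohol to a carbonyl group.

What stays the same in both reactions is the alcohol, ethanol, and the reacting part of its partner, an aldehyde group in which C1 is doubly bonded to O3. In ethanol, C8 carries O6 and H8, and O6 carries H6. The bonds that form and break are common to the two reactions: H8-C1 and H6-O3 form, while H8-C8 and O6-H6 break. C8-O6 rises to a double bond, and C1-O3 drops to a single bond.

One group is changed between the two aldehydes. It stands on the carbon next to C1, a stereocentre that also carries a methyl group and a hydrogen. No bond to that carbon forms or breaks as drawn. In the difluoromethyl member, the changed group is a carbon bearing two fluorine atoms and a hydrogen; in the (methoxycarbonyl)methyl member, it is a methylene carbon bearing a methyl ester. Each member gives acetaldehyde and a primary alcohol with the former H8 on C1 and the former H6 on O3: a difluorinated alcohol in the difluoromethyl member, a hydroxy ester in the (methoxycarbonyl)methyl member.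

Either member's barrier starts from the separated molecules; each structure is the one optimised in the gas phase, and the solvent model is laid on it by a single point; the kind of energy and the level stay the same throughout: electronic energy, at B3LYP-D3(BJ)/def2-SVP; at 1.0 kcal/mol or less a gap counts as too close to call. In the gas phase, the difluoromethyl member has a barrier of 18.0 kcal/mol and the (methoxycarbonyl)methyl member one of 19.9 kcal/mol: the difluoromethyl member has the lower one, by 1.9 kcal/mol. The difluoromethyl member's barrier stands at 19.3 kcal/mol and the (methoxycarbonyl)methyl member's at 21.4 kcal/mol in a conductor-like polarizable continuum model of toluene; between the two lies a gap of 2.1 kcal/mol, the difluoromethyl member being the lower. Between the gas phase and the conductor-like model of toluene the two barriers move by +1.3 kcal/mol (the difluoromethyl member) and +1.5 kcal/mol (the (methoxycarbonyl)methyl member); the gap between the two, counted as the (methoxycarbonyl)methyl member's barrier less the difluoromethyl member's, changes from +1.9 kcal/mol to +2.1 kcal/mol, by 0.2 kcal/mol. For the 250 pairs counted in this class, which 226 reactions make up, a gap moves by 0.2 kcal/mol in the median where a barrier moves by 1.4 kcal/mol (sizes alone), and by 0.5 kcal/mol or less in eight pairs of ten; of the 136 pairs whose gap is called in the gas phase, the order is kept in the conductor-like model of toluene by 121, turned round by none and too close to call for 15; this pair is among those counted. As for a further pair of this class, take the gap in the gas phase as the estimate of the gap in the conductor-like model of toluene, usually to within 0.5 kcal/mol; a single barrier is another matter: its median move, 1.4 kcal/mol, is at least twice the gap's, 0.2 kcal/mol; these numbers leave aside how near the continuum model comes to the truth. The gap of this pair moves by 0.2 kcal/mol, which lies within the 0.5 kcal/mol of eight in ten; the order of the two holds, with the difluoromethyl member the lower in the gas phase as in the conductor-like model of toluene.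

How often such an estimate holds was counted on some computed cases of the class; for further cases it may hold less often.

Outside that comparison, on the same geometries, the more reliable ωB97M-V/def2-TZVP gives gas-phase barriers of 26.4 kcal/mol for the difluoromethyl member and 29.0 kcal/mol for the (methoxycarbonyl)methyl member.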